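How high is the barrier for `[CH2:1]=[O+:8][O-:7].C1CC1[CH:5]=[CH2:6]>>C1CC1[C@H:5]1[O:7][O:8][CH2:1][CH2:6]1`, and what does its transition state look like?

The forecaster reasoned that a carbonyl oxide would be a highly reactive dipole, so the barrier should be low. The forecaster concluded that such a dipole and the exothermic formation of two sigma bonds should give an early transition state. Both forming bonds should still be long at that point. Because the dipole is asymmetric, the forecaster expected the two distances to differ. The forecaster pictured C1-C6 as a contact between two soft centres and expected it to be the shorter distance. The O7-C5 distance should stay the longer one, since O7 attacks the substituted carbon C5.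

The step drawn here, read from left to right, is a 1,3-dipolar cycloaddition of a carbonyl oxide to an alkene.

Before any numbers, let us read the drawing together. Partner A is `[CH2:1]=[O+:8][O-:7]`, which bears C1, O7 and O8, and partner B is `[CH2:6]=[CH:5]C1CC1`, which bears C5 and C6. In partner A, C1 carries the double bond to O8, O8 bears the formal positive charge and O7 bears the negative one. In partner B, the double bond joins C5 and C6, C5 carries the cyclopropyl group, and C6 is a methylene end. Two bonds form, C1-C6 and O7-C5, and C1-O8 and C6-C5 each drop to a single bond. O7 and O8 stay bonded to each other. The product is `C1C[C@@H](C2CC2)OO1`, a five-membered ring holding two adjacent oxygen atoms, with the cyclopropyl group as its one substituent.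

Start with the geometry. The optimised structure has C1-C6 at 2.41 Å at the transition state. The forecast of 2.25 Å for C1-C6 came out 0.16 Å too short. Across the other forming bond it has O7-C5 at 2.61 Å. The forecast of 2.30 Å for O7-C5 came out 0.31 Å too short. In the finished ring the same two bonds appear as C1-C6 at 1.54 Å at the product end of the path and O7-C5 at 1.43 Å.

Energies come next. The level is ωB97M-V/def2-TZVP//B3LYP-D3(BJ)/def2-SVP in the gas phase and the energies are given in electronic energy, unless something else is named; a barrier is counted from the separated molecules. Bending the partners into shape has a price: the electronic distortion energy of partner A at B3LYP-D3(BJ)/def2-SVP in the gas phase, 3.0 kcal/mol, is larger than that of partner B, 1.2 kcal/mol. Once distorted, the two partners feel an electronic interaction energy of -11.6 kcal/mol between the two distorted partners at the transition state at B3LYP-D3(BJ)/def2-SVP in the gas phase. For the whole step, from one side of the arrow to the other, the calculation gives a -72.0 kcal/mol reaction energy in electronic energy between the separate, relaxed molecules of the two sides at ωB97M-V/def2-TZVP//B3LYP-D3(BJ)/def2-SVP in the gas phase.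

Now the height you asked about. The path from the bound pair to the saddle point has a barrier in electronic energy above the complex of the two partners at ωB97M-V/def2-TZVP//B3LYP-D3(BJ)/def2-SVP in the gas phase that comes to 2.4 kcal/mol. Next comes a barrier in electronic energy above the separated molecules at ωB97M-V/def2-TZVP//B3LYP-D3(BJ)/def2-SVP in the gas phase that comes to -4.4 kcal/mol. The blind forecast of 4.0 kcal/mol for the barrier in electronic energy above the separated molecules at ωB97M-V/def2-TZVP//B3LYP-D3(BJ)/def2-SVP in the gas phase came out 8.4 kcal/mol too high. Counted from the separated molecules this barrier is negative: the two first bind to a complex 6.8 kcal/mol below them, and the saddle point still lies below where they started.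

What do the frontier orbitals of the two partners look like? Partner A has the HOMO of partner A at -6.7 eV at B3LYP-D3(BJ)/def2-SVP and the LUMO of partner A at -2.6 eV at B3LYP-D3(BJ)/def2-SVP. Partner B has the HOMO of partner B at -6.6 eV at B3LYP-D3(BJ)/def2-SVP and the LUMO of partner B at 0.4 eV at B3LYP-D3(BJ)/def2-SVP. The gap from the HOMO of partner B to the LUMO of partner A at B3LYP-D3(BJ)/def2-SVP, 4.0 eV, is smaller than the gap from the HOMO of partner A to the LUMO of partner B at B3LYP-D3(BJ)/def2-SVP, 7.1 eV.

How much charge moves, and how far have the bonds come? Bond orders are Wiberg bond orders in the IAO basis and charges are IAO charges, at B3LYP-D3(BJ)/def2-SVP. Partner B has given up 0.10 e of charge at the transition state, and partner A has taken up 0.10 e of charge at the transition state. On the individual atoms, the alkene carbon C5 carries -0.11 e on C5 at the reactant end of the path and -0.06 e on C5 at the transition state. The dipole's carbon C1 carries 0.02 e on C1 at the reactant end of the path and 0.00 e on C1 at the transition state.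

For the forming bonds, the saddle point has a C1-C6 bond order of 0.21 and an O7-C5 bond order of 0.13. The two bonds drawn double in the reactants stand at a C1-O8 bond order of 1.44 and a C6-C5 bond order of 1.71. C1-C6 stands at 19% of its change in bond order, and O7-C5 stands at 13% of its change in bond order. The two forming bonds have made 16% of their change in bond order on average. On the position of the saddle point along the path, the blind forecast that the transition state would be early holds: the transition state is early.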